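`FC(F)(F)c1cccc(-[n:8]2[n:1][n:2][c:3](C(F)(F)F)[n:4]2)c1`

Two bonds have to go in this step: C3-N2 and N8-N1. Both sit in the five-membered ring, and both have to be cut to free N1 and N2 as one unit. The reaction as drawn is `FC(F)(F)c1cccc(-[n:8]2[n:1][n:2][c:3](C(F)(F)F)[n:4]2)c1>>FC(F)(F)c1cccc([N-:8][N+:4]#[C:3]C(F)(F)F)c1.[N:1]#[N:2]`. As drawn, from left to right, this step is a loss of dinitrogen from a 2,5-disubstituted tetrazole to a nitrile imine.

Reading the left side, the ring holds four nitrogens and one carbon, in the sequence N8, N1, N2, C3, N4, with N4 closing back onto N8. N8 carries the benzene ring with its trifluoromethyl group, and C3 carries the second trifluoromethyl group. On the right side, N1 and N2 have left as dinitrogen, joined to each other by a triple bond. The remainder is an open chain: the aryl group on N8, then N4, then C3 with its trifluoromethyl group. N8 bears a negative formal charge, N4 a positive one, and N4 and C3 share a triple bond. So the ring has to come apart in two places, and the practical matters are the sequence in which the two bonds give way, where the top of the climb lies, and how high that top is.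

To put numbers on this, a footing is needed: what follows is electronic energy at B3LYP-D3(BJ)/def2-SVP in the gas phase wherever nothing else is named, with each barrier counted from the minimum at the reactant end of the path. Throughout, the bond orders are of Wiberg's kind, in the IAO basis and the charges are IAO charges.

The pair to watch in the ring is C3-N2 and N8-N1: 2% into the stretch of the path in which the bonds change, the electronic energy at B3LYP-D3(BJ)/def2-SVP in the gas phase stands at 11.6 kcal/mol above the minimum at the reactant end of the path; C3-N2 is 1.36 Å long (bond order 1.30), N8-N1 is 1.47 Å long (1.13).

Do N8-N1 and C3-N2 give way together or one after the other? Along the path N8-N1 changes before C3-N2. In the calculation, N8-N1 reaches half of its change at 26% of the stretch of the path in which the bonds change, and C3-N2 reaches half of its change at 63% of that stretch. The path runs in two stages through a single transition state, with no minimum between them.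

Where on this path does the transition state lie? The transition state comes at 68% of the stretch of the path in which the bonds change, and judged by how far the bond changes have come, the transition state is late.

How high is that top? The climb comes out as a 39.2 kcal/mol barrier in electronic energy above the minimum at the reactant end of the path at B3LYP-D3(BJ)/def2-SVP in the gas phase. Beside it stands a 47.5 kcal/mol barrier in electronic energy above the minimum at the reactant end of the path at ωB97M-V/def2-TZVP//B3LYP-D3(BJ)/def2-SVP in the gas phase.

Back to C3-N2 and N8-N1 at the top of the climb: 68% into the stretch of the path in which the bonds change, the electronic energy at B3LYP-D3(BJ)/def2-SVP in the gas phase stands at 39.2 kcal/mol above the minimum at the reactant end of the path; C3-N2 is 1.77 Å long (bond order 0.53), N8-N1 is 2.33 Å long (0.23).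

The point at 68% of that stretch is not the path's end: its energy stands 20.8 kcal/mol above the minimum at the product end of the path. The calculation gives an 18.4 kcal/mol reaction energy in electronic energy between the minima at the two ends of the path at B3LYP-D3(BJ)/def2-SVP in the gas phase.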